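Which bonds are made and which are broken is read from the drawn reaction, `CC(=O)OC[C:5](=[O:8])[CH:6]=[C:9]=[O:7].[CH:10]#[CH:2]>>CC(=O)OC[c:5]1[o:8][cH:10][cH:2][c:9](=[O:7])[cH:6]1`. As drawn, from left to right, this step is a [4+2] cycloaddition of an alpha-oxoketene with an alkyne to a 4H-pyran-4-one. Two new bonds are drawn, O8-C10 and C9-C2, and no pair of atoms bonded on the reactant side is parted on the product side; what disappears is one component of each of three multiple bonds. One reactant, `CC(=O)OC[C:5](=[O:8])[CH:6]=[C:9]=[O:7]`, is an open chain. Its ketone carbon C5 carries the acetoxymethyl group and is double-bonded to O8; C5 is also bonded to C6, a carbon with one hydrogen that belongs to the ketene unit of C6, C9 and O7. The other reactant, `[CH:10]#[CH:2]`, is ethyne: C10 and C2 are joined by a triple bond, and each bears one hydrogen and no substituent. The product side holds one molecule, `CC(=O)OC[c:5]1[cH:6][c:9](=[O:7])[cH:2][cH:10][o:8]1`, built around a six-membered ring with one oxygen atom in it. C5-O8 drops to a single bond, and O8 is now a ring oxygen. C6-C9 drops to a single bond, while C5-C6 rises to a double bond. The triple bond C10-C2 becomes a double bond. C9, the ketene carbon bonded to O7, is now a ring carbonyl carbon, with O7 outside the ring. In this class two molecules become one; everything here is at B3LYP-D3(BJ)/def2-SVP in the gas phase, the geometries and harmonic frequencies too; both reaction energies are differences between the separate, relaxed molecules of the two sides, product side less reactant side; each species counts as an ideal gas at 1 atm, 298.15 K. The electronic reaction energy of this step, -61.4 kcal/mol, becomes -44.1 kcal/mol in free energy: the correction amounts to +17.3 kcal/mol. The entropy term alone comes to +12.8 kcal/mol: the product is one molecule where two moved and turned freely, and that motion is now vibration; zero-point energy and thermal enthalpy make up the other +4.5 kcal/mol of the correction. Across all classes, over 22,021 computed steps in which two molecules become one (none larger than 28 non-hydrogen atoms), +18.1 kcal/mol is the median correction, and from +16.1 kcal/mol to +19.7 kcal/mol lie four in five; for a similar step of a class not counted here: add 18.1 kcal/mol to its electronic reaction energy; margin 2.0 kcal/mol. That margin comes from the classes counted, most of them cycloadditions, and does not hold for every class: many steps that join two molecules add only about 15 kcal/mol. In this one class 277 steps are counted: median correction +18.8 kcal/mol, four fifths of them between +17.5 kcal/mol and +20.1 kcal/mol; this step's own correction lies under that range. The class's rule gives a further step's reaction energy in free energy as its electronic reaction energy plus 18.8 kcal/mol, give or take 1.3 kcal/mol, that range's farthest reach from its median; it is the correction's spread that the margin measures: how accurate the reaction energy is at this level is another matter. On this step the coarser rule gives -43.3 kcal/mol against -44.1 kcal/mol computed: 0.8 kcal/mol apart, inside the coarser rule's margin of 2.0 kcal/mol. Worked with the class's median, -61.4 kcal/mol plus 18.8 kcal/mol comes to -42.6 kcal/mol, 1.5 kcal/mol from the computed -44.1 kcal/mol, outside the class's margin of 1.3 kcal/mol; the nearer estimate is the coarser one.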